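`C[CH:3]([CH3:2])[S@@+:1](C)[CH-:5]c1ccc([N+](=O)[O-])cc1`

Sulfur S1 bears a formal positive charge and three carbon groups: a methyl group, an isopropyl group joined through C3, and C5. C5 bears a formal negative charge and a nitrophenyl ring. C3 carries one methyl group and the methyl carbon C2, which holds H2.

What do these groups do to one another? The reaction as drawn is `C[CH:3]([CH3:2])[S@@+:1](C)[CH-:5]c1ccc([N+](=O)[O-])cc1>>C[CH:3]=[CH2:2].C[S:1][CH2:5]c1ccc([N+](=O)[O-])cc1`. As drawn, from left to right, this step is an alpha',beta elimination of a free sulfonium ylide over five centres, the ylide carbon taking the beta hydrogen, giving an alkene and a sulfide. H2-C5 forms, while H2-C2 and C3-S1 break, and C2-C3 rises to a double bond.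

What should set the barrier? The forecaster reasoned that two effects would oppose each other. The forecaster reasoned that the nitrophenyl ring would spread the negative charge of C5 and make that carbon a weaker base. It reasoned that hydrogen transfer from an unactivated methyl would be slow unless C3-S1 cleavage assisted strongly. It expected the secondary alkyl group to leave through a weak C3-S1 bond. The developing methyl-substituted double bond should help the transition state. H2 would have to sit bent between C2 and C5 at an added cost.

What should the reaction energy be? The forecaster pictured the reactant as a charge-separated species that the aryl group would relieve only in part. It expected two neutral products with a new carbon-carbon pi bond and a new carbon-hydrogen bond to lie clearly downhill. Loss of the formal charges should dominate that trade.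

How high is the barrier? Energies are given in electronic energy at ωB97M-V/def2-TZVP//B3LYP-D3(BJ)/def2-SVP in the gas phase and a barrier is counted from the reactant at its lowest located minimum, unless something else is named. The calculation arrives at a barrier that comes to 24.8 kcal/mol above the reactant at its lowest located minimum, in electronic energy at ωB97M-V/def2-TZVP//B3LYP-D3(BJ)/def2-SVP in the gas phase. The blind forecast of 27.0 kcal/mol for the barrier in electronic energy above the reactant at its lowest located minimum at ωB97M-V/def2-TZVP//B3LYP-D3(BJ)/def2-SVP in the gas phase was 2.2 kcal/mol too high.

What happens when the kind of energy changes? Next in line is a barrier that comes to 21.8 kcal/mol above the reactant at its lowest located minimum, in electronic energy with zero-point energy at ωB97M-V/def2-TZVP//B3LYP-D3(BJ)/def2-SVP in the gas phase. Enthalpy brings a barrier that comes to 21.6 kcal/mol above the reactant at its lowest located minimum, in enthalpy at ωB97M-V/def2-TZVP//B3LYP-D3(BJ)/def2-SVP in the gas phase. The harmonic treatment yields a barrier that comes to 22.1 kcal/mol above the reactant at its lowest located minimum, in free energy (harmonic, 1 atm) at ωB97M-V/def2-TZVP//B3LYP-D3(BJ)/def2-SVP in the gas phase. The low modes after Grimme yield a barrier that comes to 21.9 kcal/mol above the reactant at its lowest located minimum, in free energy (low modes after Grimme, 1 atm) at ωB97M-V/def2-TZVP//B3LYP-D3(BJ)/def2-SVP in the gas phase.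

The standard state of a free energy for a dissolved substance is a set concentration of the solute in place of a set pressure. On that footing the harmonic treatment stands at a barrier that comes to 22.1 kcal/mol above the reactant at its lowest located minimum, in free energy (harmonic, 1 M) at ωB97M-V/def2-TZVP//B3LYP-D3(BJ)/def2-SVP in the gas phase. The treatment of low modes stands at a barrier that comes to 21.9 kcal/mol above the reactant at its lowest located minimum, in free energy (low modes after Grimme, 1 M) at ωB97M-V/def2-TZVP//B3LYP-D3(BJ)/def2-SVP in the gas phase.

What does the level of theory do? One set of structures, the saddle point and the minima on both sides as optimised at B3LYP-D3(BJ)/def2-SVP, gives a barrier in electronic energy above the reactant at its lowest located minimum in the gas phase of 14.6 kcal/mol at B3LYP-D3(BJ)/def2-SVP, 18.2 kcal/mol at B3LYP-D3(BJ)/def2-TZVP, 20.6 kcal/mol at M06-2X/6-31G(d), 20.1 kcal/mol at ωB97X-D/def2-SVP and 24.8 kcal/mol at ωB97M-V/def2-TZVP.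

The steps away from the geometry's own level come one at a time. From B3LYP-D3(BJ)/def2-SVP to B3LYP-D3(BJ)/def2-TZVP//B3LYP-D3(BJ)/def2-SVP the barrier, counted from the reactant at its lowest located minimum, rises by 3.6 kcal/mol; both barriers are in electronic energy in the gas phase. Likewise, from B3LYP-D3(BJ)/def2-SVP to M06-2X/6-31G(d)//B3LYP-D3(BJ)/def2-SVP the barrier, counted from the reactant at its lowest located minimum, rises by 6.0 kcal/mol; both barriers are in electronic energy in the gas phase. In the same way, from B3LYP-D3(BJ)/def2-SVP to ωB97X-D/def2-SVP//B3LYP-D3(BJ)/def2-SVP the barrier, counted from the reactant at its lowest located minimum, rises by 5.5 kcal/mol; both barriers are in electronic energy in the gas phase.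

Where does the step lead? The path ends with a -20.1 kcal/mol reaction energy between the minima at the two ends of the path, in electronic energy at ωB97M-V/def2-TZVP//B3LYP-D3(BJ)/def2-SVP in the gas phase. The same two ends show a -20.6 kcal/mol reaction energy between the minima at the two ends of the path, in electronic energy at B3LYP-D3(BJ)/def2-SVP in the gas phase. The calculation also has a -17.0 kcal/mol reaction energy between the separate, relaxed molecules of the two sides, in electronic energy at ωB97M-V/def2-TZVP//B3LYP-D3(BJ)/def2-SVP in the gas phase. The blind forecast of -22.0 kcal/mol for the reaction energy in electronic energy between the separate, relaxed molecules of the two sides at ωB97M-V/def2-TZVP//B3LYP-D3(BJ)/def2-SVP in the gas phase was 5.0 kcal/mol too low.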